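A: The forecaster could see the structures, the bonds that change, the level and the medium; it could see no number of the calculation.

B: Then show me the step as it saw it.

A: The step, with labels on the reacting atoms: `c12cc(F)ccc2[n:6]cc(C#N)c1N1CCC(Oc2ccccc2)CC1.C[CH2:2][Br:7]>>O(C1CCN(CC1)c1c2c([n+:6]([CH2:2]C)cc1C#N)ccc(F)c2)c1ccccc1.[Br-:7]`

A: The drawing shows an SN2 attack on an alkyl halide by a pyridine-type nitrogen.

B: Which atoms do I watch?

A: N6 is the ring nitrogen of the substrate. C2 is the methylene carbon of the bromoethane and carries Br7. N6-C2 forms and C2-Br7 breaks.

B: What did the forecaster make of that?

A: The forecaster pictured the lone pair of N6 attacking C2 from the back, while bromide would leave from C2. The forecaster reasoned that two neutral molecules would turn into an ion pair with nothing around them to shield the charges. It concluded that the barrier should be high and the transition state late.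

B: Which way did it think the substituents would pull?

A: The forecaster expected the piperidine nitrogen to push electron density through the ring and help carry the new charge. It expected the cyano group and the fluorine to weaken the nucleophile. The forecaster reasoned that the large polarizable cation should offset part of the penalty. It also reasoned that joining two molecules into one should put an entropy cost on top of the electronic barrier.

B: And the two bonds?

A: The forecaster expected C2-Br7 to be clearly stretched at a late transition state. It expected N6-C2 to be fairly short, though neighbouring atoms should keep it from closing further.

B: Now the calculation. What stands behind its numbers?

A: The source of the energies and geometries is the neural network potential OrbMol v2.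

B: How do I read the energy?

A: Barriers start from the separate molecules, as gas-phase free energy (298 K, 1 atm, low modes treated after Grimme), save where noted.

B: How high does the barrier come out?

A: The calculation finds a barrier of 45.3 kcal/mol. The blind forecast of 33.0 kcal/mol for the barrier proved 12.3 kcal/mol too low. The path was followed from one initial conformer.

B: Turn to the structure of the saddle point. What do the two bonds look like there?

A: For the bonds, GFN2-xTB gave the Wiberg bond orders and the charges. The optimised structure shows a bond order of 0.41 for N6-C2 at the transition state beside a bond order of 0.47 for C2-Br7.

B: And the lengths, beginning with the bond that breaks?

A: The bromoethane has C2-Br7 at 1.95 Å at the path's start. Next comes C2-Br7 at 2.55 Å in the transition structure. The guess of 2.53 Å for C2-Br7 turned out 0.02 Å too short.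

B: And N6-C2, the bond that forms?

A: The product has N6-C2 at 1.49 Å at the path's end. Set beside it stands N6-C2 at 1.92 Å at the saddle. The forecast of 2.02 Å for N6-C2 proved 0.10 Å too long. The potential approximates ωB97M-V with def2-TZVPD.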